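Two bonds have to be made in the reaction `C1CC1[C:8]#[N+:2][O-:5].C[C:9](c1c(F)c(F)c(F)c(F)c1F)=[O:1]>>C[C@@:9]1(c2c(F)c(F)c(F)c(F)c2F)[O:5][N:2]=[C:8](C2CC2)[O:1]1`, C8-O1 and O5-C9, and none of the bonds drawn on the left is broken outright. The step drawn here, read from left to right, is a 1,3-dipolar cycloaddition of a nitrile oxide to a carbonyl group. The nitrile oxide `[O-:5][N+:2]#[C:8]C1CC1` contributes a chain of three atoms, C8, N2 and O5. C8 bears a cyclopropyl group and is joined by a triple bond to N2, which carries a formal positive charge. N2 is joined by a single bond to O5, which carries a formal negative charge. The ketone `C[C:9](=[O:1])c1c(F)c(F)c(F)c(F)c1F` contributes the double bond O1-C9. Besides O1, C9 bears a methyl group and a pentafluorophenyl group, a benzene ring with a fluorine atom on each of its five free positions. In the product `C[C@@:9]1(c2c(F)c(F)c(F)c(F)c2F)[O:5][N:2]=[C:8](C2CC2)[O:1]1`, O1-C9 drops to a single bond, C8-N2 is drawn as a double bond, and the formal charges on N2 and O5 are gone from the drawing. The new five-membered ring runs through C9, O5, N2, C8 and O1. C9 now bears two oxygen atoms, the methyl group and the pentafluorophenyl group, and is drawn as a stereocentre of one configuration; C8 bears O1, N2 and the cyclopropyl group. In the steps of this class two molecules meet at the saddle point; either barrier is a height above the separated molecules; energies, harmonic frequencies and geometries are from B3LYP-D3(BJ)/def2-SVP, gas phase. A barrier with zero-point energy is the electronic barrier plus the change in the energy that vibrations retain at absolute zero. This step has an electronic barrier of 5.3 kcal/mol; with zero-point energy it stands at 6.2 kcal/mol: a correction of +0.9 kcal/mol. The corrections of 74 counted steps of the class have a median of +1.0 kcal/mol; four fifths lie from +0.7 kcal/mol to +1.7 kcal/mol; the step told here lies inside that range. For a further step of the class: its electronic barrier plus 1.0 kcal/mol, margin 0.7 kcal/mol: enough in at least four of five counted steps. The rule's answer for this step is 6.3 kcal/mol, the calculated barrier 6.2 kcal/mol; they part by 0.1 kcal/mol: inside the margin.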